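`C[C:2](=O)[C:9](O)(O)[C:7](O)=[O:3]`

Student: How high is the barrier of this acyl shift, and how does the number depend on the level at which it is evaluated?

Start with the bonds. C2-O3 forms and C9-C2 breaks. In the reactant `C[C:2](=O)[C:9](O)(O)[C:7](O)=[O:3]`, C2 is the carbonyl carbon of the acetyl group. It is bonded to C9, the carbon that carries two hydroxyl groups. C9 is in turn bonded to C7, the carbon of the carboxylic acid group, and O3 is the doubly bonded oxygen on C7. In the product `C[C:2](=O)[O:3][C:7](O)=[C:9](O)O`, the acetyl group stands on O3. The drawn structures also show that C7-O3 drops to a single bond and that C9-C7 rises to a double bond. The acetyl carbon thus travels from one end of the chain C9, C7, O3 to the other. At the saddle point the reacting atoms C2, C9, C7 and O3 form a ring of four atoms.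

The saddle point and the minima on both sides of it were optimised at B3LYP-D3(BJ)/def2-SVP. Each of the other levels is a single point on those structures. Two questions are open. How high is the climb at the level of the geometries? How many kilocalories does it move when another level evaluates the same structures?

A convention comes before any number: unless something else is named, an energy here is an electronic energy at B3LYP-D3(BJ)/def2-SVP in the gas phase, and a barrier is counted from the minimum at the reactant end of the path.

For the climb itself, the calculation gives a barrier of 55.1 kcal/mol in electronic energy above the minimum at the reactant end of the path at B3LYP-D3(BJ)/def2-SVP in the gas phase. With the dispersion term taken away, it gives a barrier of 55.0 kcal/mol in electronic energy above the minimum at the reactant end of the path at B3LYP/def2-SVP//B3LYP-D3(BJ)/def2-SVP in the gas phase. Next in line is the first of the two levels with another basis set, where the calculation gives a barrier of 58.4 kcal/mol in electronic energy above the minimum at the reactant end of the path at M06-2X/def2-TZVP//B3LYP-D3(BJ)/def2-SVP in the gas phase. At the remaining level it gives a barrier of 58.8 kcal/mol in electronic energy above the minimum at the reactant end of the path at ωB97M-V/def2-TZVP//B3LYP-D3(BJ)/def2-SVP in the gas phase.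

The reaction energies are a separate matter. For the level of the geometries, the calculation gives a reaction energy of 25.1 kcal/mol in electronic energy between the minima at the two ends of the path at B3LYP-D3(BJ)/def2-SVP in the gas phase. The three single points give a reaction energy of 24.3 kcal/mol in electronic energy between the minima at the two ends of the path at B3LYP/def2-SVP//B3LYP-D3(BJ)/def2-SVP in the gas phase, a reaction energy of 22.9 kcal/mol in electronic energy between the minima at the two ends of the path at M06-2X/def2-TZVP//B3LYP-D3(BJ)/def2-SVP in the gas phase and a reaction energy of 26.3 kcal/mol in electronic energy between the minima at the two ends of the path at ωB97M-V/def2-TZVP//B3LYP-D3(BJ)/def2-SVP in the gas phase.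

Now the shifts, in the same order of levels. According to the calculation, at B3LYP-D3(BJ)/def2-SVP, in electronic energy, the D3(BJ) dispersion term moves the barrier, counted from the minimum at the reactant end of the path, by 0.1 kcal/mol, which counts as about the same. Going on, in electronic energy in the gas phase, the change from B3LYP-D3(BJ)/def2-SVP to M06-2X/def2-TZVP//B3LYP-D3(BJ)/def2-SVP raises the barrier, counted from the minimum at the reactant end of the path, by 3.3 kcal/mol. Finally, in electronic energy in the gas phase, the change from B3LYP-D3(BJ)/def2-SVP to ωB97M-V/def2-TZVP//B3LYP-D3(BJ)/def2-SVP raises the barrier, counted from the minimum at the reactant end of the path, by 3.7 kcal/mol.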